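In `C[C:1]#[N+:2][N-:6]/[CH:5]=[N:7]/c1ccc(C(F)(F)F)cc1>>C[c:1]1[n:2][n:6][cH:5][n:7]1-c1ccc(C(F)(F)F)cc1`, the one bond that has to be made is C1-N7, and no bond has to break outright. As drawn, from left to right, this step is a ring closure of an N-imidoyl nitrile imine to a 4H-1,2,4-triazole. Start with the drawing. C1 carries the methyl group and is triple-bonded to N2, which bears the formal plus charge, and N6 bears the formal minus charge. N6 is joined to C5, and C5 is double-bonded to N7, which holds a benzene ring with a trifluoromethyl group at its para position. The new bond C1-N7 closes the open chain. The product ring has five atoms. In the open chain, C1-N2 is drawn triple, C5-N7 double and N6-C5 single. The charges are IAO charges and the bond orders are of Wiberg's kind, in the IAO basis, at B3LYP-D3(BJ)/def2-SVP. How far has C1-N7 come at the transition state, and where do the three chain bonds stand there? Does either end of the new bond change its charge on the way? How high is the climb, and where does the step end?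

The optimised transition state, with a single imaginary frequency of 203i cm-1, has C1-N7 measuring 2.44 Å at the transition state. The new bond carries a bond order of 0.19 for C1-N7, and C1-N7 stands at 12% of its change in bond order. Around the ring the calculation has a bond order of 2.30 for C1-N2, a bond order of 1.61 for C5-N7 and a bond order of 1.28 for N6-C5. The transition state is early, and the path runs in two stages through a single transition state, with no minimum between them. On the charges, C1 carries 0.11 e on C1 at the reactant end of the path and 0.18 e on C1 at the transition state. N7 carries -0.36 e on N7 at the reactant end of the path and -0.35 e on N7 at the transition state.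

Now the energies. The setting, unless another is named: electronic energy, ωB97M-V/def2-TZVP//B3LYP-D3(BJ)/def2-SVP, the gas phase, with a barrier measured from the reactant at its lowest located minimum. Getting over the transition state takes, in the calculation, a 5.0 kcal/mol barrier at ωB97M-V/def2-TZVP//B3LYP-D3(BJ)/def2-SVP in the gas phase, in electronic energy, above the reactant at its lowest located minimum. The step closes with a reaction energy of -54.4 kcal/mol at ωB97M-V/def2-TZVP//B3LYP-D3(BJ)/def2-SVP in the gas phase, in electronic energy, between the reactant and the product, each at its lowest located minimum.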